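What does it take to link two carbon atoms when one is double-bonded to nitrogen and the other to oxygen? The step as drawn is `C[C:6](C)=[N+:2]([O-])[O-].CCC[CH:3]=[O:9]>>CCC[C@@H:3]([C:6](C)(C)[N+:2](=O)[O-])[O-:9]`. As drawn, from left to right, this step is an addition of a nitronate to an aldehyde, the carbon-carbon step of the Henry reaction. Partner A is `C[C:6](C)=[N+:2]([O-])[O-]`, which bears N2 and C6, and partner B is `CCC[CH:3]=[O:9]`, which bears C3 and O9.

The drawing shows C6 carrying two methyl groups and a double bond to N2. N2 has a formal positive charge and carries two oxygen atoms, each with a formal negative charge. C3 carries one hydrogen atom, a propyl chain and a double bond to O9. One bond forms, C6-C3. On the product side C6-N2 drops to a single bond, one bond from N2 to oxygen rises to a double bond, and C3-O9 drops to a single bond, with a formal negative charge on O9. These changes raise several questions. How far has C6-C3 come at the saddle point? Which partner gives up electrons to the other? What does bending each partner into shape cost, and how high is the barrier?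

The charges are IAO charges and the bond orders are of Wiberg's kind, in the IAO basis, at B3LYP-D3(BJ)/ma-def2-SVP (with p functions on hydrogen). The optimised structures place C6-C3 at 1.96 Å at the transition state and C6-C3 at 1.65 Å at the product end of the path. The bond orders give a C6-C3 bond order of 0.50 at the transition state, a C6-N2 bond order of 1.10 and a C3-O9 bond order of 1.40. C6-C3 stands at 61% of its change in bond order. The saddle point is late, and along the path the bonds change in one stage.

Which way does the charge go? Partner A has given up 0.49 e of charge at the transition state, and partner B has taken up 0.49 e of charge at the transition state. The frontier orbitals offer two pairings, and the gap from the HOMO of partner B to the LUMO of partner A at B3LYP-D3(BJ)/ma-def2-SVP (with p functions on hydrogen), 7.6 eV, is larger than the gap from the HOMO of partner A to the LUMO of partner B at B3LYP-D3(BJ)/ma-def2-SVP (with p functions on hydrogen), 3.8 eV.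

Energies enter next: energies are given in electronic energy at ωB97M-V/def2-TZVP//B3LYP-D3(BJ)/ma-def2-SVP (with p functions on hydrogen) in a conductor-like polarizable continuum model of dimethyl sulfoxide and a barrier is counted from the separated molecules, unless something else is named; the geometries were optimised in that medium too. Bending each partner into its shape costs energy, and the electronic distortion energy of partner B at B3LYP-D3(BJ)/ma-def2-SVP (with p functions on hydrogen) in a conductor-like polarizable continuum model of dimethyl sulfoxide, 16.6 kcal/mol, is larger than that of partner A, 11.1 kcal/mol. Against that cost stands an electronic interaction energy of -25.2 kcal/mol between the two distorted partners at the transition state at B3LYP-D3(BJ)/ma-def2-SVP (with p functions on hydrogen) in a conductor-like polarizable continuum model of dimethyl sulfoxide.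

How high, then, is the step? The calculation gives a barrier that comes to 3.1 kcal/mol in electronic energy above the separated molecules at ωB97M-V/def2-TZVP//B3LYP-D3(BJ)/ma-def2-SVP (with p functions on hydrogen) in a conductor-like polarizable continuum model of dimethyl sulfoxide. How does the barrier respond to the medium? Going from the gas phase to a conductor-like polarizable continuum model of dimethyl sulfoxide at B3LYP-D3(BJ)/ma-def2-SVP (with p functions on hydrogen), both on the geometries optimised in a conductor-like polarizable continuum model of dimethyl sulfoxide, in electronic energy, raises the barrier, counted from the separated molecules, by 16.9 kcal/mol. Where does the step end? It closes with a reaction energy that comes to -3.1 kcal/mol in electronic energy between the separate, relaxed molecules of the two sides at ωB97M-V/def2-TZVP//B3LYP-D3(BJ)/ma-def2-SVP (with p functions on hydrogen) in a conductor-like polarizable continuum model of dimethyl sulfoxide.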